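Question: which bonds change in the addition `F[C:6][F:5].CC[C:8]#[C:9]c1ccc(C(C)=O)cc1>>CC[C:8]1=[C:9](c2ccc(C(C)=O)cc2)[C@:6]1(F)[F:5]`, and how high is its barrier?

The bonds to be made are C6-C8 and C6-C9, and C8-C9 goes from the triple bond of the reactant to the double bond of the product. No atom leaves and no bond is drawn as broken outright, so every atom of the two reactants stands in the product.

The carbon partner is difluorocarbene, `F[C:6][F:5]`. C6 has two bonds, both to fluorine, one of them to F5, and it carries no hydrogen and no formal charge. The other partner is an internal alkyne, `CC[C:8]#[C:9]c1ccc(C(C)=O)cc1`. C8 carries an ethyl group and C9 an aryl ring, and that ring bears an acetyl group on the carbon opposite the alkyne. The two ends of the triple bond therefore carry different groups, and the new bonds reach two carbons that are not equivalent as drawn.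

Counting bonds at each atom gives the shape of the change. C6 has two bonds in the reactant and four in the product: two to fluorine, one to C8 and one to C9. C8 has four on each side: the ethyl group and three to C9, then the ethyl group, two to C9 and one to C6. C9 counts the same way, with the aryl ring in the place of the ethyl group.

The product, `CCC1=C(c2ccc(C(C)=O)cc2)C1(F)F`, has a three-membered ring with a double bond in it. The acetyl group, the aryl ring and the ethyl group are drawn alike on both sides, so the drawn change stays at three carbons.

Energies are electronic, at B3LYP-D3(BJ)/def2-SVP; the barrier is counted from the complex of the two partners; each number in a solvent rests on single points at the gas-phase geometries and is set against the gas phase; 0.5 kcal/mol or less counts as about the same. In the calculation, the step has a barrier of 5.0 kcal/mol in the gas phase. For acetonitrile, the conductor-like model raises the barrier by 0.3 kcal/mol; SMD lowers it by 0.2 kcal/mol: both count as about the same as in the gas phase. For toluene, the conductor-like model raises the barrier by 0.1 kcal/mol; SMD lowers it by 0.5 kcal/mol: both count as about the same as in the gas phase. Acetonitrile and toluene leave the barrier about where the other does, 0.2 kcal/mol apart, both in the conductor-like model. The charges are IAO charges. As drawn, C6 is the carbene carbon and F5 one of its fluorines, C8 is the alkyne carbon with the ethyl group and C9 the alkyne carbon with the aryl ring; C6-C8 and C6-C9 form, C8-C9 is drawn triple on one side and double on the other, and C6-F5 is drawn single on both. The labelled atoms bear about as much charge, whatever its sign, at the transition state as at the reactant end of the path. In every 100 steps computed alike whose labelled atoms bear about as much charge, signs aside, at the transition state, acetonitrile in the conductor-like model lowers the barrier in 46, raises it in 18 and leaves it about the same in 36: this step belongs to the 36 with about the same barrier; in SMD acetonitrile leaves this step's barrier about the same.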